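`C[C:8]1=[CH:6][C@@H:7](C)[S:9](=O)(=O)[CH2:4]1>>C[C:8](/[CH:6]=[CH:7]/C)=[CH2:4].O=[S:9]=O`

`C[C@@H:7]1[CH:6]=[C:8](F)[CH2:4][S:9]1(=O)=O>>C/[CH:7]=[CH:6]/[C:8](F)=[CH2:4].O=[S:9]=O`

The two reactions drawn here belong to one class: read from left to right, each is a cheletropic loss of sulfur dioxide from a 3-sulfolene to a diene.

Both the methyl member and the fluoro member start from the same kind of five-membered ring, made of C4, C8, C6, C7 and S9. A double bond joins C8 and C6, C7 carries a methyl group, and S9 carries two oxygen atoms. In both members, C7-S9 breaks and C4-S9 breaks, which releases S9 with its two oxygen atoms. No new bond arises between atoms that were separate. C8-C4 rises to a double bond, C7-C6 rises to a double bond, and C6-C8 drops to a single bond. The one change lies on C8, which bears a methyl group in the methyl member and a fluorine atom in the fluoro member. No bond to C8 breaks; C8 stands next to C4, a carbon that loses its bond to S9. The products are sulfur dioxide and an open-chain diene with the carbon chain C4, C8, C6, C7.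

Electronic energy and the gas phase apply to every barrier here; the energies at both levels rest on the geometries optimised at B3LYP-D3(BJ)/def2-SVP; two barriers that lie 1.0 kcal/mol or less apart count as too close to call; the zero of both barriers is the reactant at its lowest located minimum.

The methyl member's barrier stands at 19.3 kcal/mol and the fluoro member's at 17.2 kcal/mol at B3LYP/def2-SVP; between the two lies a gap of 2.1 kcal/mol, the fluoro member being the lower.

At B3LYP-D3(BJ)/def2-SVP one finds a barrier of 19.8 kcal/mol for the methyl member and of 18.2 kcal/mol for the fluoro member; the gap is 1.6 kcal/mol, and the lower barrier is the fluoro member's.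

With the change of level the methyl member's barrier moves by +0.5 kcal/mol and the fluoro member's by +1.0 kcal/mol: the gap (the fluoro member's barrier less the methyl member's) goes from -2.1 kcal/mol to -1.6 kcal/mol and so moves by 0.5 kcal/mol.

Over 397 counted pairs, made of 293 reactions of this class, by size, the median move is 0.7 kcal/mol for a barrier and 0.5 kcal/mol for a gap, and eight gaps of ten move by 1.1 kcal/mol or less; among the 246 pairs with a called gap at B3LYP/def2-SVP the order is the same at B3LYP-D3(BJ)/def2-SVP for 192, the other way round for none and too close to call for 54; this pair is among those counted.

Turning to a further pair of the class, the gap at B3LYP/def2-SVP carries over to B3LYP-D3(BJ)/def2-SVP as it is, within 1.1 kcal/mol in eight cases of ten; against a gap's 0.5 kcal/mol, a barrier's own median move is 0.7 kcal/mol: more, but not twice as much; how true either level is lies outside these numbers.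

With 0.5 kcal/mol, the move of this pair's gap lies within the allowance of 1.1 kcal/mol; the pair's order holds: the fluoro member has the lower barrier at B3LYP/def2-SVP and at B3LYP-D3(BJ)/def2-SVP.

How often such an estimate holds was counted on some computed cases of the class; for further cases it may hold less often.

With the geometries unchanged, a better level, ωB97M-V/def2-TZVP, gives barriers of 33.1 kcal/mol for the methyl member and 31.2 kcal/mol for the fluoro member.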